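`C[C:8](CCC#N)=[O+:9][BH3-:4]`

The bond to be made is H4-C8 and the bond to be broken is B4-H4 in the reaction `C[C:8](CCC#N)=[O+:9][BH3-:4]>>C[C@@H:8](CCC#N)[O:9][BH2:4]`. As drawn, from left to right, this step is a hydride shift from boron to carbon in the Lewis adduct of a borane and a carbonyl compound.

The reactant `[BH3-:4][O+:9]=[C:8](C)CCC#N` is a single molecule, the adduct of borane with a ketone. The carbonyl carbon of the ketone part is C8. It carries a methyl group and a chain of two methylene groups that ends in a cyano group, and it bears no hydrogen. C8 is doubly bonded to O9. O9 has two neighbours, C8 and B4, and a formal positive charge. B4 has four neighbours, O9, H4 and two unnamed hydrogens, and a formal negative charge. The two formal charges cancel, and the adduct is neutral overall. H4 is one of the three hydrogens on boron, and it is the atom that changes partner: B4-H4 breaks and H4-C8 forms, while C8-O9 drops to a single bond. B4-O9 is drawn as a single bond on both sides of the reaction. The methyl group, the two methylene groups and the cyano group carry no labels, and none of their bonds changes in the drawn structures.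

The product `[BH2:4][O:9][C@@H:8](C)CCC#N` has one new bond, H4-C8. C8 now bears four different substituents and is a stereocentre, drawn with one defined configuration. O9 and B4 have lost their formal charges, and B4 bears two hydrogens.

Electronic energies in the gas phase, barriers from the reactant at its lowest located minimum; both levels on geometries from B3LYP-D3(BJ)/def2-SVP. 13.3 kcal/mol at M06-2X/def2-TZVP, 13.4 kcal/mol at ωB97M-V/def2-TZVP: this step's barrier moves by +0.1 kcal/mol between the two. Of its class 151 steps are computed alike: for them that move has a median of 0.0 kcal/mol, and eight of ten lie between -0.3 kcal/mol and +0.3 kcal/mol: this step lies inside that span. Between M06-2X/def2-TZVP and ωB97M-V/def2-TZVP the class's median move is small, 0.0 kcal/mol: on a next step of this class computed alike it is the allowance that counts: 0.3 kcal/mol around the barrier at M06-2X/def2-TZVP with the median added, as in eight of ten or more of these steps. For this step the sum is 13.3 kcal/mol and the barrier at ωB97M-V/def2-TZVP 13.4 kcal/mol: 0.1 kcal/mol apart, within the allowance; with nothing added the two barriers lie 0.1 kcal/mol apart; this step is one of the 151 steps counted.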